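`C/C(C(=O)N(C)C)=[C:7]1\[CH2:1][C:2](=O)[O:4]1`

Keep your eye on C1-C7, C2-O4, C1-C2 and O4-C7 as you go through the reaction as drawn: `C/C(C(=O)N(C)C)=[C:7]1\[CH2:1][C:2](=O)[O:4]1>>CC(C(=O)N(C)C)=[C:7]=[O:4].O=[C:2]=[CH2:1]`.

As drawn, from left to right, this step is a [2+2] cycloreversion of a 4-alkylidene beta-lactone to two ketenes.

What do you have on the left? One molecule, `C/C(C(=O)N(C)C)=C1\CC(=O)O1`, built around a four-membered ring of three carbons and one oxygen.

Where do the labelled atoms stand? C2 is the carbonyl carbon of the lactone, and the ring oxygen O4 links it to C7. C1 is a methylene carbon, bonded to C2 and to C7. C7 also carries an exocyclic double bond to a carbon that bears a methyl group and the dimethylamide group.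

And on the right? Two separate molecules. In `CC(=[C:7]=[O:4])C(=O)N(C)C`, C7 is the central ketene carbon, and O4 is now its oxygen, while the methyl and dimethylamide groups sit on the ketene's other carbon. The second molecule, `[CH2:1]=[C:2]=O`, is the unsubstituted ketene, made up of the methylene carbon C1, the carbon C2 and the carbonyl oxygen on C2.

What is gone? C1-C7 breaks and C2-O4 breaks, and these two breaks open the ring and part the molecule in two.

What is new? C1-C2 rises to a double bond, and O4-C7 rises to a double bond. No pair of atoms is newly joined.

The geometries, the harmonic frequencies and the energies all come from one level, B3LYP-D3(BJ)/def2-SVP in the gas phase; for both reaction energies the reactant side's energy is taken off the product side's: a difference between the separate, relaxed molecules of the two sides; throughout this class one molecule becomes two. For this step the calculation gives a reaction energy of 26.9 kcal/mol in electronic energy and of 22.1 kcal/mol with zero-point energy: its correction is -4.8 kcal/mol. Every vibration keeps some energy even at absolute zero, its zero-point energy; where one molecule splits, some of its vibrations turn into translation and rotation of the two parts, which takes from the product side's zero-point energy. Over 8,144 computed steps of every class in which one molecule becomes two (up to 24 non-hydrogen atoms), around a median of -3.8 kcal/mol, four in five of the corrections lie from -5.0 kcal/mol to -2.4 kcal/mol; for any such step of a class not counted here: take 3.8 kcal/mol off its electronic reaction energy; margin 1.4 kcal/mol. For the 54 steps counted in this class alone the correction has a median of -4.9 kcal/mol and spans -5.3 kcal/mol to -4.5 kcal/mol in four cases of five; the step told here stands inside that range. Knowing the class sharpens the estimate: take 4.9 kcal/mol off the electronic reaction energy of a further step to reach the one with zero-point energy, margin 0.4 kcal/mol (how far that range reaches from its median); such a margin covers the correction alone and says nothing of how accurate either reaction energy is. On this step the coarser rule gives 23.1 kcal/mol against 22.1 kcal/mol computed: 1.0 kcal/mol apart, inside the coarser rule's margin of 1.4 kcal/mol. Worked with the class's median, 26.9 kcal/mol less 4.9 kcal/mol comes to 22.0 kcal/mol, 0.1 kcal/mol from the computed 22.1 kcal/mol, inside the class's margin of 0.4 kcal/mol; on this step the class's rule is the closer of the two.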